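`F/[CH:3]=[CH:8]/[CH:2]=[CH2:4].N#C/[CH:6]=[CH:9]/Cl`

Let us start with the ring of six atoms in which the bonds change: C4, C2, C8, C3, C6 and C9. Four of them come from the diene `C=C/C=C/F`, labelled `F/[CH:3]=[CH:8]/[CH:2]=[CH2:4]`, where C3 carries the fluorine and C4 is the methylene end. The other two come from `N#C/C=C/Cl`, labelled `N#C/[CH:6]=[CH:9]/Cl`, where C6 carries the cyano group and C9 the chlorine. What has to happen to reach `N#C[C@H:6]1[C@H:9](Cl)[CH2:4][CH:2]=[CH:8][C@@H:3]1F`? Two new bonds form, C4-C9 and C3-C6. Inside the diene, C4-C2 drops to a single bond and C8-C3 drops to a single bond, while C2-C8 rises to a double bond. In the second molecule, C9-C6 drops to a single bond. The saddle point that the calculation located has the exo shape.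

Now you will ask: how high is the barrier? Before you accept any answer, ask a second question: the barrier in which sense? One saddle point can carry several numbers, each of them correct, and you need the convention before the number. Here it is: energies are given in electronic energy at ωB97M-V/def2-TZVP//B3LYP-D3(BJ)/def2-SVP in the gas phase, unless something else is named, and a barrier is counted from the separated molecules. For this step the computed result is a barrier of 19.8 kcal/mol in electronic energy above the separated molecules at ωB97M-V/def2-TZVP//B3LYP-D3(BJ)/def2-SVP in the gas phase.

What do you get when you keep the geometries and change only the level? Side by side, with the saddle point and the minima on both sides kept as optimised at B3LYP-D3(BJ)/def2-SVP, the barrier in electronic energy above the separated molecules in the gas phase comes to 13.5 kcal/mol at B3LYP-D3(BJ)/def2-SVP, 16.5 kcal/mol at M06-2X/6-311+G(d,p), 11.7 kcal/mol at PBE0-D3(BJ)/def2-SVP, 14.4 kcal/mol at PBE0-D3(BJ)/def2-TZVP and 19.8 kcal/mol at ωB97M-V/def2-TZVP.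

You can also read each of these as a step away from the level at which the geometries themselves were optimised. What does the first change do? As the energies stand, going from B3LYP-D3(BJ)/def2-SVP to M06-2X/6-311+G(d,p)//B3LYP-D3(BJ)/def2-SVP, in electronic energy in the gas phase, raises the barrier, counted from the separated molecules, by 2.9 kcal/mol. And the next one, with the basis set kept? Here going from B3LYP-D3(BJ)/def2-SVP to PBE0-D3(BJ)/def2-SVP//B3LYP-D3(BJ)/def2-SVP, in electronic energy in the gas phase, lowers the barrier, counted from the separated molecules, by 1.8 kcal/mol. One change is still open, and for it going from B3LYP-D3(BJ)/def2-SVP to PBE0-D3(BJ)/def2-TZVP//B3LYP-D3(BJ)/def2-SVP, in electronic energy in the gas phase, moves the barrier, counted from the separated molecules, by 0.9 kcal/mol, which counts as about the same.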